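Start with what sits on the reacting atoms in the structures as drawn: `O=[C:6]1[CH2:5][C@:1](c2ccc(Br)cc2)(C(F)(F)F)[O:2]1>>O=[C:6]=[O:2].FC(F)(F)[C:1](c1ccc(Br)cc1)=[CH2:5]`. What does C1 carry? A trifluoromethyl group and a para-bromophenyl group, both on this one carbon, and beside them its bonds to O2 and C5. That makes four different neighbours, so C1 is a stereocentre in the reactant, `O=[C:6]1[CH2:5][C@:1](c2ccc(Br)cc2)(C(F)(F)F)[O:2]1`. And C5? It is a methylene carbon: two hydrogens, a bond to C1 and a bond to C6. Next to it, C6 bears the carbonyl oxygen, and O2 joins C6 to C1. The reactant therefore holds a ring of four atoms, a cyclic ester. The step drawn here, read from left to right, is a loss of carbon dioxide from a beta-lactone ([2+2] cycloreversion to an alkene).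

What must change as you read from left to right? Two bonds break, C5-C6 and C1-O2. Cut those two and see what you have in your hands. On one side stands C6 with O2 and the carbonyl oxygen, which is `O=[C:6]=[O:2]`. On the other side stand C1 and C5, with everything that C1 carried, which is `[CH2:5]=[C:1](c1ccc(Br)cc1)C(F)(F)F`. Now count the bonds at each piece. C5-C1 rises to a double bond. O2-C6 rises to a double bond as well, and the carbonyl oxygen stays on C6, so the two oxygens end up on the same carbon. What has become of the stereocentre? C1 now has three neighbours, C5, the trifluoromethyl group and the bromophenyl group, and it is a stereocentre no longer. C5 has become the methylene end of the alkene, still with its two hydrogens. The bromine stays where it was on the phenyl ring, opposite the carbon attached to C1, and the four-membered ring is gone from both products.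

So you know which bonds break and which gain order. Where on the way from the lactone to the two products does the saddle point stand, and how does this step compare with others of its kind?

Energies are electronic, at B3LYP-D3(BJ)/def2-SVP in the gas phase, counted from the minimum at the reactant end of the path; how far a bond has come means the share made of its change in Wiberg bond order between the path's two ends. The barrier comes to 38.0 kcal/mol, the reaction energy to -15.5 kcal/mol. At the saddle point C5-C6 measures 1.77 Å (bond order 0.58) and C1-O2 measures 2.17 Å (bond order 0.18). There the two breaking bonds have come 60% of their way on the mean; in its class, 142 steps computed alike, the median is 59% and eight of ten lie between 57% and 60%: this step lies at the upper edge of that span, within a point of its end. Up to a reaction energy of -14.7 kcal/mol, their median, these steps make up the more downhill half, with saddle points at a median of 59%; the other half at 59%: within a point of each other: in this class the two halves do not part; this step is of the more downhill half. Beside two other classes computed alike, from the most downhill on, each with its median reaction energy and the median of how far the bonds have come at its saddle points: a 1,3-dipolar cycloaddition of an azomethine imine to an alkene, 120 steps: -37.5 kcal/mol, 31%; this step's class, 142 steps: -14.7 kcal/mol, 59%; a [1,5]-sigmatropic hydrogen shift, 508 steps: -3.4 kcal/mol, 49%. In 0 of every 100 steps of this step's class the bond that stands in C5-C6's place is further along at the saddle point than the one in C1-O2's, in 98 the other way round; in 2 the two are level or no call can be made; in this step C1-O2 is the further along. Eight of ten or more of the steps of this step's class keep within 2 points of its median; allow for as much on a next step of the class. This step's barrier is better taken from ωB97M-V/def2-TZVP, which on the same geometries gives 45.5 kcal/mol.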